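The ring in which the bonds change has six atoms, and the drawn step shows them: `C[Si](C)(C)C/[CH:3]=[CH:6]/[CH:1]=[CH2:8].N#C[C:7]#[CH:5]>>C[Si](C)(C)C[C@@H:3]1[CH:6]=[CH:1][CH2:8][C:7](C#N)=[CH:5]1`. The step drawn here, read from left to right, is a Diels-Alder reaction with an alkyne as the dienophile. Going round that ring, C3 carries the trimethylsilylmethyl group, C6, C1 and C8 complete the chain, and C7 and C5 come from the alkyne, with the cyano group on C7. Two bonds form, C8-C7 and C3-C5. C1-C6 rises to a double bond, C8-C1 and C6-C3 each drop to a single bond, and C7-C5 drops to a double bond.

Reading this as a chemist planning a reaction, I want plain answers to plain questions. How high is the climb from the two separated molecules to the saddle point? When someone quotes "the barrier", which kind of energy do they mean, and how far apart do the kinds stand? Where does the step end?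

Unless something else is named, an energy here is an electronic energy at ωB97M-V/def2-TZVP on geometries from B3LYP-D3(BJ)/def2-SVP in the gas phase and a barrier is counted from the separated molecules. On that basis the saddle point carries an 18.2 kcal/mol barrier in electronic energy above the separated molecules at ωB97M-V/def2-TZVP//B3LYP-D3(BJ)/def2-SVP in the gas phase.

Now for the other kinds of energy, one at a time. With zero-point energy included, the same saddle point carries a 19.4 kcal/mol barrier in electronic energy with zero-point energy above the separated molecules at ωB97M-V/def2-TZVP//B3LYP-D3(BJ)/def2-SVP in the gas phase. Going from electronic energy to electronic energy with zero-point energy at B3LYP-D3(BJ)/def2-SVP in the gas phase raises the barrier, counted from the separated molecules, by 1.2 kcal/mol.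

Enthalpy comes next, and here the calculation gives an 18.6 kcal/mol barrier in enthalpy above the separated molecules at ωB97M-V/def2-TZVP//B3LYP-D3(BJ)/def2-SVP in the gas phase. Going from electronic energy to enthalpy at B3LYP-D3(BJ)/def2-SVP in the gas phase moves the barrier, counted from the separated molecules, by 0.4 kcal/mol: the two values count as about the same.

Free energy is the next kind, and the harmonic treatment gives a 31.0 kcal/mol barrier in free energy (harmonic, 1 atm) above the separated molecules at ωB97M-V/def2-TZVP//B3LYP-D3(BJ)/def2-SVP in the gas phase. Going from electronic energy to free energy (harmonic, 1 atm) at B3LYP-D3(BJ)/def2-SVP in the gas phase raises the barrier, counted from the separated molecules, by 12.8 kcal/mol.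

The treatment of the low modes is a further choice. Handled after Grimme, they give a 31.5 kcal/mol barrier in free energy (low modes after Grimme, 1 atm) above the separated molecules at ωB97M-V/def2-TZVP//B3LYP-D3(BJ)/def2-SVP in the gas phase. Going from electronic energy to free energy (low modes after Grimme, 1 atm) at B3LYP-D3(BJ)/def2-SVP in the gas phase raises the barrier, counted from the separated molecules, by 13.3 kcal/mol.

The standard state remains to be chosen. A free energy for dissolved molecules is quoted for an agreed reference concentration of every species, and that agreed concentration is its standard state. On that footing the harmonic treatment yields a 29.1 kcal/mol barrier in free energy (harmonic, 1 M) above the separated molecules at ωB97M-V/def2-TZVP//B3LYP-D3(BJ)/def2-SVP in the gas phase. Going from electronic energy to free energy (harmonic, 1 M) at B3LYP-D3(BJ)/def2-SVP in the gas phase raises the barrier, counted from the separated molecules, by 10.9 kcal/mol. With the low modes after Grimme, the computed climb comes to a 29.6 kcal/mol barrier in free energy (low modes after Grimme, 1 M) above the separated molecules at ωB97M-V/def2-TZVP//B3LYP-D3(BJ)/def2-SVP in the gas phase. Going from electronic energy to free energy (low modes after Grimme, 1 M) at B3LYP-D3(BJ)/def2-SVP in the gas phase raises the barrier, counted from the separated molecules, by 11.4 kcal/mol.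

The product is a six-membered ring with the cyano group on C7 and the trimethylsilylmethyl group on C3. The step has a reaction energy of -64.5 kcal/mol in electronic energy between the minima at the two ends of the path at ωB97M-V/def2-TZVP//B3LYP-D3(BJ)/def2-SVP in the gas phase. The calculation reports a reaction energy of -62.6 kcal/mol in electronic energy between the minima at the two ends of the path at B3LYP-D3(BJ)/def2-SVP in the gas phase.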